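The 2-pyridyl member: `O=[S:7]1(=O)[CH2:4][C:8](c2ccccn2)=[C:2](C(F)(F)F)[CH2:5]1>>O=[S:7]=O.FC(F)(F)[C:2]([C:8](c1ccccn1)=[CH2:4])=[CH2:5]`

The 3-chlorophenyl member: `O=[S:7]1(=O)[CH2:4][C:8](c2cccc(Cl)c2)=[C:2](C(F)(F)F)[CH2:5]1>>O=[S:7]=O.FC(F)(F)[C:2]([C:8](c1cccc(Cl)c1)=[CH2:4])=[CH2:5]`

Each of the two reactions drawn here, read from left to right, is a cheletropic loss of sulfur dioxide from a 3-sulfolene to a diene.

The 2-pyridyl member and the 3-chlorophenyl member share one core. Each reactant is a five-membered ring of one sulfur atom and four carbon atoms. Within that ring, S7 carries two oxygen atoms and is bonded to the methylene carbons C4 and C5; C4 is joined to C8, C5 is joined to C2, and C8 and C2 share the ring's carbon-carbon double bond. C2 bears a trifluoromethyl group in both members. In the same step, C4-S7 and C5-S7 break, and the drawing shows no new bond between atoms that were apart. C4-C8 rises to a double bond, C2-C5 rises to a double bond, and C8-C2 drops to a single bond. S7 departs with its two oxygen atoms as sulfur dioxide, and the chain C4, C8, C2, C5 remains as the diene.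

The one changed group stands on C8. In the 2-pyridyl member it is a pyridine ring, joined through the carbon next to its nitrogen. In the 3-chlorophenyl member it is a benzene ring with chlorine on a ring carbon separated from the point of attachment by one ring carbon. C8 has no bond to sulfur; it is the direct neighbour of C4, which loses its bond to S7. The changed group remains on C8 in the diene.

No structure is optimised anew in the solvent model: the geometries are the gas-phase ones; a gap is called only where it is larger than 1.0 kcal/mol; either member's barrier starts from the reactant at its lowest located minimum; the kind of energy and the level stay the same throughout: electronic energy, at B3LYP-D3(BJ)/def2-SVP. In the gas phase the calculation gives 22.5 kcal/mol for the 2-pyridyl member and 20.0 kcal/mol for the 3-chlorophenyl member; between the two lies a gap of 2.5 kcal/mol, the 3-chlorophenyl member being the lower. In a conductor-like polarizable continuum model of acetonitrile the barrier is 22.8 kcal/mol for the 2-pyridyl member and 21.8 kcal/mol for the 3-chlorophenyl member, a gap of 1.0 kcal/mol: too close to call. Going from the gas phase to the conductor-like model of acetonitrile, the barrier of the 2-pyridyl member moves by +0.3 kcal/mol, that of the 3-chlorophenyl member by +1.8 kcal/mol; with its sign, as the 3-chlorophenyl member's barrier less the 2-pyridyl member's, the gap reads -2.5 kcal/mol and then -1.0 kcal/mol: a move of 1.5 kcal/mol. With 397 pairs of 293 reactions of this class counted, by size, the median move is 0.9 kcal/mol for a barrier and 0.7 kcal/mol for a gap, and eight gaps of ten move by 1.5 kcal/mol or less; the order that is called in the gas phase, in 225 pairs, stands in the conductor-like model of acetonitrile in 173, is turned round in 1 and is too close to call in 51; the count takes in this pair too. With a further pair of the class in view, take the gap in the gas phase as the estimate of the gap in the conductor-like model of acetonitrile, usually to within 1.5 kcal/mol; a single barrier moves further, though by less than twice as much: 0.9 kcal/mol in the median against 0.7 kcal/mol; how true the continuum model is lies outside these numbers. Worked on this pair: a move of 1.5 kcal/mol, within the allowance of 1.5 kcal/mol; the 3-chlorophenyl member has the lower barrier in the gas phase; in the conductor-like model of acetonitrile the two are too close to call.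

How often such an estimate holds was counted on some computed cases of the class; for further cases it may hold less often.

Outside that comparison, on the same geometries, the more reliable ωB97M-V/def2-TZVP gives gas-phase barriers of 36.1 kcal/mol for the 2-pyridyl member and 34.2 kcal/mol for the 3-chlorophenyl member.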